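Given the ylide `C=[NH+][CH2-]` and the alkene `C/C=C/CC#N`, which of the exo and endo paths to the pyrrolidine `C[C@@H]1CNC[C@H]1CC#N` has the lower barrier, and by how much?

The reacting atoms carry few groups. In `[CH2:6]=[NH+:9][CH2-:4]` the end carbons C4 and C6 each hold two hydrogens and nothing else, and the middle atom N9 holds one hydrogen. As drawn, N9 has a formal positive charge, C4 has a formal negative charge, and C6 is double-bonded to N9. In `C/[CH:5]=[CH:7]/CC#N` C5 bears a methyl group and C7 bears a cyanomethyl group, and each of these two alkene carbons also holds one hydrogen. The two groups stand trans across C5-C7, and a methylene carbon separates the cyano group from C7.

The whole change is `[CH2:6]=[NH+:9][CH2-:4].C/[CH:5]=[CH:7]/CC#N>>C[C@@H:5]1[CH2:6][NH:9][CH2:4][C@H:7]1CC#N`. Two bonds form, C6-C5 and C4-C7, so a ring of five atoms closes: N9, C4, C7, C5 and C6. C5-C7 drops to a single bond, and C6-N9 drops to a single bond. The product is neutral, keeps its hydrogen on N9, and has the methyl group on C5 and the cyanomethyl group on C7.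

Both paths make these same bonds and reach this same product. They differ in the geometry of approach: one is exo and the other endo, with methyl as the reference group.

The forecaster judged that orbital effects would do little to tell the paths apart. It reasoned that neither group was conjugated with the alkene. It assumed that the small hydrogen on N9 would cost either group little. The forecaster mistakenly pictured the flexible methylene arm on the endo path bringing the nitrile nitrogen near the polarized hydrogen on N9; with methyl as the reference group, it is the exo path that puts this arm on the side of N9. On that mistaken premise it expected a weak attractive contact on the endo path, and it reasoned that this contact would be absent on the exo path. It judged that this contact would outweigh the penalty for placing the larger group close to the dipole. The forecaster expected that the endo path would have the lower barrier.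

Energies are given in electronic energy at ωB97M-V/def2-TZVP//B3LYP-D3(BJ)/def2-SVP in the gas phase and a barrier is counted from the separated molecules, unless something else is named. As to the ordering of the two paths, the blind forecast that the endo path would have the lower barrier does not hold: the barrier in electronic energy above the separated molecules at ωB97M-V/def2-TZVP//B3LYP-D3(BJ)/def2-SVP in the gas phase on the exo path, -2.7 kcal/mol, is lower than that on the endo path, -0.4 kcal/mol. The blind forecast of 1.2 kcal/mol for the gap by which the endo path would lie below the other, both barriers taken in electronic energy above the separated molecules at ωB97M-V/def2-TZVP//B3LYP-D3(BJ)/def2-SVP in the gas phase, came out 3.5 kcal/mol too large.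

In the calculation, the barrier in electronic energy above the separated molecules at ωB97M-V/def2-TZVP//B3LYP-D3(BJ)/def2-SVP in the gas phase of the exo path lies 2.3 kcal/mol below that of the endo path. Of the fork as a whole, the exo path is favoured over the endo path, of the paths computed.

For the bonds at the transition states, by bond order is meant the Wiberg bond order in the IAO basis, by charge the IAO charge, at B3LYP-D3(BJ)/def2-SVP. How do the two new bonds stand on each path? At the exo transition state, C6-C5 and C4-C7 are about equally far along, and at the endo transition state, C6-C5 and C4-C7 are about equally far along. As to the position of the saddle points along their paths, the transition state is early in both paths. Set side by side, the two paths are about the same in the share of its change in bond order that C6-C5 has made, the share of its change in bond order that C4-C7 has made, the charge on C6, the charge on C4, the charge on C5 and the charge on C7, all at the transition state.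

For the overall step, the reaction energy in electronic energy between the separate, relaxed molecules of the two sides at ωB97M-V/def2-TZVP//B3LYP-D3(BJ)/def2-SVP in the gas phase on the endo path, -73.4 kcal/mol, and that on the exo path, -73.4 kcal/mol, are about the same. A last look goes to the method used for the geometries: the barrier in electronic energy above the separated molecules at B3LYP-D3(BJ)/def2-SVP in the gas phase on the exo path, -5.6 kcal/mol, is lower than that on the endo path, -3.0 kcal/mol.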